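The bond to be made in `COC[C:6]#[N+:5][N-:3][C:7](c1ccccc1)=[O:1]>>COC[c:6]1[n:5][n:3][c:7](-c2ccccc2)[o:1]1` is C6-O1, and no bond has to be broken outright. The reactant is a neutral open-chain molecule in which C6, N5, N3, C7 and O1 stand in a row. C6 is triply bonded to N5, which carries a formal positive charge. N3, bonded to N5, carries a formal negative charge and is singly bonded to C7, and C7 is doubly bonded to O1. C6 bears a methoxymethyl group, joined through its methylene carbon, whose oxygen bears a methyl group. C7 bears a phenyl ring. O1 closes onto C6. With the new bond in place, C7-O1 drops to a single bond, N3-C7 rises to a double bond, and C6-N5 is drawn double where the reactant has it triple. The formal charges on N5 and N3 are gone in the product, a neutral five-membered ring of C6, N5, N3, C7 and O1, in which O1 now joins C6 to C7. Of this reaction's class 30 reactions are computed by us and summarised on a card (the numbers of one class's reactions, counted together); each is, as drawn, a ring closure of an N-acyl nitrile imine to a 1,3,4-oxadiazole; these reactions all start from a nitrile imine whose nitrile carbon bears a carbon group and whose end nitrogen bears an acyl group, an alkoxycarbonyl group or a carbonyl group with a group bound through sulfur. The setting: electronic energy, ωB97M-V/def2-TZVP//B3LYP-D3(BJ)/def2-SVP, the gas phase; a barrier is measured from the minimum at the reactant end of the path. The card's barriers: median 4.9 kcal/mol; eight in ten from 4.3 kcal/mol to 5.7 kcal/mol. As an estimate for a member left out, the median of the others has a mean absolute error of 0.6 kcal/mol; for 93% of the members it lies within two kcal/mol. Left out in its turn, this reaction is given 4.9 kcal/mol. The calculation on this reaction itself puts the barrier at 4.4 kcal/mol. Held against the range that eight in ten of the card's barriers fill, this barrier lies at its lower edge, within 0.1 kcal/mol of that end. The estimate missed by 0.5 kcal/mol, too high; that is about as large as the card's mean error of 0.6 kcal/mol. At the saddle point, eight of ten of the card's reactions show C6-O1 at 2.26 Å to 2.33 Å; estimate 2.32 Å, calculation 2.31 Å.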